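Both paths start from the same two molecules, `C[N-:7][N+:1]#[C:4]C(F)(F)F` and `CC[CH:9]=[C:3](C)C`, and both lead to a ring of five atoms. That ring holds N1 and N7, C4 with its trifluoromethyl group, and the two carbons of the drawn double bond: C9, which bears the ethyl group and one hydrogen, and C3, which bears two methyl groups. The common ground reaches further. N7 keeps its methyl group, and N1 stays joined to N7 and to C4. N7 and C4, the two ends of this chain, each take up one new bond. C9-C3 drops to a single bond. The link between C4 and N1 is drawn triple in the starting molecule and double in the ring.

The fork lies in which carbon of the double bond meets which end of the chain. On the methyl-bearing carbon at nitrogen path, `C[N-:7][N+:1]#[C:4]C(F)(F)F.CC[CH:9]=[C:3](C)C>>CC[C@H:9]1[C:4](C(F)(F)F)=[N:1][N:7](C)[C:3]1(C)C`, C4-C9 forms and N7-C3 forms, and the ring has C3 with its two methyl groups joined to N7. On the methyl-bearing carbon at carbon path, `C[N-:7][N+:1]#[C:4]C(F)(F)F.CC[CH:9]=[C:3](C)C>>CC[C@H:9]1[N:7](C)[N:1]=[C:4](C(F)(F)F)[C:3]1(C)C`, C4-C3 forms and N7-C9 forms, and the ring has the same C3 joined to C4. Two bonds form on each path, and the reacting atoms form a ring of five atoms at each transition state. What does each of these transition states look like, how high is each barrier, and where do the two differ?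

Bond orders are Wiberg bond orders in the IAO basis and charges are IAO charges, at B3LYP-D3(BJ)/def2-SVP. How far has each new bond come at its saddle point? On the route with C3 bound to nitrogen, C4-C9 has made 24% of its change in bond order at the transition state of the methyl-bearing carbon at nitrogen path, and N7-C3 has made 17% of its change in bond order. Across the fork, C4-C3 has made 24% of its change in bond order at the transition state of the methyl-bearing carbon at carbon path, and N7-C9 has made 19% of its change in bond order. Placed along the reaction coordinate, the transition state is early in both paths.

The next question is the height of these two saddle points, counted from one common zero. Unless the sentence names something else, read every energy as electronic energy at ωB97M-V/def2-TZVP on geometries from B3LYP-D3(BJ)/def2-SVP in the gas phase and every barrier as measured from the separated molecules. For the two barriers themselves, the barrier in electronic energy above the separated molecules at ωB97M-V/def2-TZVP//B3LYP-D3(BJ)/def2-SVP in the gas phase on the methyl-bearing carbon at nitrogen path, 7.2 kcal/mol, and that on the methyl-bearing carbon at carbon path, 8.1 kcal/mol, are about the same. Written as a difference, the barrier in electronic energy above the separated molecules at ωB97M-V/def2-TZVP//B3LYP-D3(BJ)/def2-SVP in the gas phase of the methyl-bearing carbon at carbon path and that of the methyl-bearing carbon at nitrogen path lie 0.9 kcal/mol apart, which counts as about the same. On the choice between the two routes, the methyl-bearing carbon at nitrogen path and the methyl-bearing carbon at carbon path lie too close to name a winner.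

Where, then, do the two transition states differ in charge? At the two ends of the chain, the two paths are about the same in the charge on C4 and the charge on N7, all at the transition state. The carbons of the former double bond remain to be read. The optimised structure places -0.15 e on C9 at the transition state of the methyl-bearing carbon at nitrogen path and 0.05 e on C3. The other saddle point shows -0.13 e on C9 at the transition state of the methyl-bearing carbon at carbon path and 0.02 e on C3.

The two drawn rings differ in the position of C3 relative to the chain, and each carries C9 as a stereocentre. How do the two products compare in energy? In the calculation, the reaction energy in electronic energy between the separate, relaxed molecules of the two sides at ωB97M-V/def2-TZVP//B3LYP-D3(BJ)/def2-SVP in the gas phase on the methyl-bearing carbon at nitrogen path, -74.9 kcal/mol, and that on the methyl-bearing carbon at carbon path, -74.6 kcal/mol, are about the same.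

Finally, how far do the barriers hang on the method used? The barrier in electronic energy above the separated molecules at B3LYP-D3(BJ)/def2-SVP in the gas phase on the methyl-bearing carbon at nitrogen path, 1.9 kcal/mol, and that on the methyl-bearing carbon at carbon path, 2.4 kcal/mol, are about the same.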